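Methane meets a second molecule in the reaction `CC(C)(O)C(O)/[NH+:2]=[C-:9]/C.[CH4:1]>>CC(C)(O)C(O)[NH:2][CH:9](C)[CH3:1]`. How high is the barrier of this step, and is its transition state early, central or late? Energies are given in electronic energy at B3LYP-D3/TZVP in the gas phase, unless something else is named, and a barrier is counted from the separate reactants, each as the data set optimised it on its own. The RGD1 data set gives the energies, at B3LYP-D3/TZVP; ours, on the set's geometries, are the bond orders and charges, at B3LYP-D3(BJ)/def2-SVP; the set assigned the saddle point to this reaction with a trained classifier, and it reports no path followed from it at a DFT level.

Which bonds change? The drawn structures give the list. In the reactant C9 carries a formal negative charge, a methyl group and a double bond to N2, which carries a formal positive charge. Methane brings C1 and H1. In the product C9 is bonded to both of them, so C9-H1 forms, C9-C1 forms and C1-H1 breaks. The double bond C9-N2 drops to a single bond, and both formal charges are gone.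

What kind of transition state is this? C9, C1 and H1 are the reacting atoms, and they make a ring of three atoms at the saddle point. One carbon atom takes both ends of one bond of methane.

What would one expect from the structures alone? The forecaster reasoned that the reactant with the two formal charges is an aminocarbene. It reasoned that the lone pair of N2 feeds the empty orbital on C9, so that C9 should accept electrons from methane only with effort. The forecaster thought that methane offers nothing to help the attack. It therefore expected a barrier toward the top of what such insertions into methane show. The forecaster pictured H1 moved over toward C9 with C1 coming behind, and it expected a stretched C1-H1 with C1 drawn in toward C9.

How high is the barrier? The calculation gives a barrier of 27.9 kcal/mol in electronic energy at B3LYP-D3/TZVP in the gas phase (above the separate reactants, each as the data set optimised it on its own). On this height: the blind forecast of 28.0 kcal/mol for the barrier in electronic energy at B3LYP-D3/TZVP in the gas phase (above the separate reactants, each as the data set optimised it on its own) came out 0.1 kcal/mol too high, which counts as a hit.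

What does the three-membered ring look like? The calculated saddle point has lengths of 1.18 Å for C9-H1 and 2.40 Å for C9-C1 and 1.57 Å for C1-H1 at the transition state. On the carbon-carbon distance: the forecast of 2.15 Å for C9-C1 came out 0.25 Å too short. On the bond of methane: the forecast of 1.36 Å for C1-H1 came out 0.21 Å too short.

How far has each bond changed? A word on the scale comes here: bond orders are Wiberg bond orders in the IAO basis and charges are IAO charges, at B3LYP-D3(BJ)/def2-SVP on the data set's geometries. The calculation finds C9-H1 with a bond order of 0.69 at the transition state, C9-C1 with a bond order of 0.51 and C1-H1 with a bond order of 0.25. The fourth bond appears as C9-N2 with a bond order of 1.35. On how far each has come: C9-H1 stands at 74% of its change in bond order, and C9-C1 stands at 51% of its change in bond order. For the bond of methane, C1-H1 stands at 75% of its change in bond order. On the two bonds to C9: at the transition state, C9-H1 is further along than C9-C1. On the two bonds of C1: C1-H1 is further along than C9-C1 at the transition state.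

Where does the charge sit in the ring? The calculation shows C9 with a charge of -0.06 e at the transition state, H1 with a charge of 0.18 e and C1 with a charge of -0.59 e.

Where does the saddle point stand between the two sides? Over the whole ring, on average the three forming and breaking bonds stand at 66% of their change in bond order. By the calculation's count, this is a late transition state.

What do the two sides differ by in energy? The calculation gives a reaction energy in electronic energy at B3LYP-D3/TZVP in the gas phase (between the molecules of the two sides, each as the data set optimised it on its own) that comes to -46.8 kcal/mol. For the way back it gives a reverse barrier in electronic energy at B3LYP-D3/TZVP in the gas phase (above the product as the data set optimised it on its own) that comes to 74.8 kcal/mol.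

The answer: a barrier of 27.9 kcal/mol in electronic energy at B3LYP-D3/TZVP in the gas phase (above the separate reactants, each as the data set optimised it on its own); a late transition state. A second calculation, at the more reliable ωB97M-V/def2-TZVP//B3LYP-D3(BJ)/def2-SVP and with each molecule at its lowest located minimum, gives this step a forward barrier of 39.3 kcal/mol.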